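Note to self, for the step `Fc1ccc[c:1]([N:9]=[N+:3]=[N-:6])[n:4]1>>Fc1ccc[c:1]2[n:9][n:3][n:6][n:4]12`: the one bond to make is N4-N6, joining the ring nitrogen N4 to the terminal azide nitrogen N6, and no bond has to break outright. Some bonds change in order only: with the rings in Kekulé form, C1-N9 goes up, and N3-N9 and C1-N4 go down; N3-N6 stays double in that form, though its computed order goes down. C1 carries the azide through N9, and N4 is the ring neighbour of C1. The fluorine stands on the other carbon next to N4. Closing N4-N6 gives a new ring of five atoms, C1, N9, N3, N6 and N4, which shares C1 and N4 with the six-membered ring of the starting molecule.

The step drawn here, read from left to right, is an azide-tetrazole ring closure.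

The saddle point and the minima on both sides were optimised at B3LYP-D3(BJ)/def2-SVP. Every other level in these notes is a single point on those structures. Open questions for me: how high is the barrier, what is the reaction energy, and how far do the two numbers differ from one level to the next?

Energies are given in electronic energy at B3LYP-D3(BJ)/def2-SVP in the gas phase, unless something else is named, and a barrier is counted from the reactant at its lowest located minimum. The climb to the saddle point comes out as a barrier of 24.7 kcal/mol in electronic energy above the reactant at its lowest located minimum at B3LYP-D3(BJ)/def2-SVP in the gas phase. Next to it I note a reaction energy in electronic energy between the separate, relaxed molecules of the two sides at B3LYP-D3(BJ)/def2-SVP in the gas phase that comes to 10.7 kcal/mol. These two are the reference for every shift below.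

Two of the other levels differ only in basis set, so I take them as a pair. Opening the pair, the calculation has a barrier of 24.2 kcal/mol in electronic energy above the reactant at its lowest located minimum at M06-2X/6-31G(d)//B3LYP-D3(BJ)/def2-SVP in the gas phase. I write beside it a reaction energy in electronic energy between the separate, relaxed molecules of the two sides at M06-2X/6-31G(d)//B3LYP-D3(BJ)/def2-SVP in the gas phase that comes to 4.3 kcal/mol. Going from B3LYP-D3(BJ)/def2-SVP to M06-2X/6-31G(d)//B3LYP-D3(BJ)/def2-SVP, in electronic energy in the gas phase, moves the barrier, counted from the reactant at its lowest located minimum, by 0.5 kcal/mol, which counts as about the same.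

What does the other member of the pair give for the same saddle point? The climb here is a barrier of 27.0 kcal/mol in electronic energy above the reactant at its lowest located minimum at M06-2X/def2-TZVP//B3LYP-D3(BJ)/def2-SVP in the gas phase. The two sides stand at a reaction energy in electronic energy between the separate, relaxed molecules of the two sides at M06-2X/def2-TZVP//B3LYP-D3(BJ)/def2-SVP in the gas phase that comes to 7.9 kcal/mol. Going from B3LYP-D3(BJ)/def2-SVP to M06-2X/def2-TZVP//B3LYP-D3(BJ)/def2-SVP, in electronic energy in the gas phase, raises the barrier, counted from the reactant at its lowest located minimum, by 2.4 kcal/mol.

Now a different functional on the same basis set as the geometry's: the saddle point comes with a barrier of 24.5 kcal/mol in electronic energy above the reactant at its lowest located minimum at PBE0-D3(BJ)/def2-SVP//B3LYP-D3(BJ)/def2-SVP in the gas phase. For the two sides I note a reaction energy in electronic energy between the separate, relaxed molecules of the two sides at PBE0-D3(BJ)/def2-SVP//B3LYP-D3(BJ)/def2-SVP in the gas phase that comes to 6.6 kcal/mol. Going from B3LYP-D3(BJ)/def2-SVP to PBE0-D3(BJ)/def2-SVP//B3LYP-D3(BJ)/def2-SVP, in electronic energy in the gas phase, moves the barrier, counted from the reactant at its lowest located minimum, by 0.2 kcal/mol, which counts as about the same.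

Last, with functional and basis set both different, the climb comes out as a barrier of 24.7 kcal/mol in electronic energy above the reactant at its lowest located minimum at ωB97X-D/6-311+G(d,p)//B3LYP-D3(BJ)/def2-SVP in the gas phase. The two sides stand at a reaction energy in electronic energy between the separate, relaxed molecules of the two sides at ωB97X-D/6-311+G(d,p)//B3LYP-D3(BJ)/def2-SVP in the gas phase that comes to 7.0 kcal/mol. Going from B3LYP-D3(BJ)/def2-SVP to ωB97X-D/6-311+G(d,p)//B3LYP-D3(BJ)/def2-SVP, in electronic energy in the gas phase, moves the barrier, counted from the reactant at its lowest located minimum, by 0.0 kcal/mol, which counts as about the same.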